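Two bonds have to be made in `C[N+:8](=[CH2:7])[CH2-:6].CO/[CH:5]=[CH:3]/C>>CO[C@H:5]1[CH2:6][N:8](C)[CH2:7][C@@H:3]1C`: C7-C3 and C6-C5 form, and C7-N8 and C3-C5 each drop to a single bond. That drawing is the hydrogen member, in which C7 is a methylene end. The second member swaps one thing: `[CH2-:6]/[N+:8](C)=[CH:7]\[C:4](C)=O` meets the same partner `C/C=C/OC`, and C7 now bears an acetyl group through C4. Nothing else differs. The new group stands directly on an atom that forms one of the two bonds, and C6, the atom that forms the other, lies across N8 from it.

A sceptic asks what has to be known before saying anything about this swap. How high is the barrier in each member? Does the group touch only the bond at its own atom, or the one at the far end too? How evenly do the two bonds form? And where does the step end?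

The energies need a convention. Unless the sentence names something else, read every energy as electronic energy at ωB97M-V/def2-TZVP on geometries from B3LYP-D3(BJ)/def2-SVP in the gas phase and every barrier as measured from the separated molecules. For the two barriers, from the hydrogen member to the acetyl member the barrier in electronic energy above the separated molecules at ωB97M-V/def2-TZVP//B3LYP-D3(BJ)/def2-SVP in the gas phase goes up by 7.2 kcal/mol, from 3.0 kcal/mol to 10.2 kcal/mol.

That figure belongs to the whole step; the bonds come one at a time. In the calculation both transition states are exo, and in the acetyl member the carbonyl group on C7 is s-cis. Endo and exo go by the alkene's methyl group here, and not by its ether group. The group stands on C7. The next bond to ask about is C7-C3. How long is it in each optimised structure? C7-C3 at the transition state of the hydrogen member, 2.42 Å, is shorter than that bond at the transition state of the acetyl member, 2.63 Å. Now the other end, where the group is absent: how long is C6-C5? C6-C5 at the transition state of the acetyl member, 2.11 Å, is shorter than that bond at the transition state of the hydrogen member, 2.48 Å.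

A length is one thing and the progress of a bond another. The bond orders are of Wiberg's kind, in the IAO basis, at B3LYP-D3(BJ)/def2-SVP. Within each member, which of the two new bonds has come further? At the transition state of the hydrogen member, C7-C3 and C6-C5 are about equally far along, whereas at the transition state of the acetyl member, C7-C3 is less advanced than C6-C5. How evenly do they move in each case? The synchronicity at the transition state of the hydrogen member, 0.99, is larger than that at the transition state of the acetyl member, 0.69. How much of the bond-making is done by the saddle point? The mean share of their change in bond order that the two forming bonds have made at the transition state of the hydrogen member, 25%, is smaller than that at the transition state of the acetyl member, 34%, and the transition state is early in both members. Where does each step end, once the ring is closed? The reaction energy in electronic energy between the separate, relaxed molecules of the two sides at ωB97M-V/def2-TZVP//B3LYP-D3(BJ)/def2-SVP in the gas phase for the acetyl member, -52.6 kcal/mol, is higher than that for the hydrogen member, -70.3 kcal/mol.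

A sceptic also wants one further check. The barrier in electronic energy above the separated molecules at B3LYP-D3(BJ)/def2-SVP in the gas phase for the acetyl member, 5.0 kcal/mol, is higher than that for the hydrogen member, -0.5 kcal/mol.

And does the C7-C3 distance at the transition state go along with the barrier in this pair?

In this pair the lower barrier in electronic energy above the separated molecules at ωB97M-V/def2-TZVP//B3LYP-D3(BJ)/def2-SVP in the gas phase goes with the shorter C7-C3 distance at the transition state.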